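`CC[c:2]1o[cH:4][cH:9][cH:5]1.N#C[C:6](C#N)=[CH2:8]`

Six atoms carry all the change here, and at the saddle point they form a ring: C2, C5, C9 and C4 from the furan, C8 and C6 from the alkene. The furan is `CC[c:2]1o[cH:4][cH:9][cH:5]1`, with an ethyl group on C2 and a hydrogen on C4. Its partner is `N#C[C:6](C#N)=[CH2:8]`, where C6 holds both cyano groups and C8 is a plain methylene end.

Reading the product `CC[C@:2]12O[C@H:4]([CH:9]=[CH:5]1)[CH2:8][C:6]2(C#N)C#N` against the two starting molecules gives the bookkeeping. C2-C6 forms. C4-C8 forms. C6-C8 drops to a single bond, and so do C2-C5 and C9-C4. C5-C9 rises to a double bond. The oxygen stays bonded to C2 and C4 throughout and ends up as the bridge of the bicyclic product. The carbon with the ethyl group becomes bonded to the carbon with the two cyano groups, so the product has two carbons without hydrogen side by side.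

All structures in this study, the saddle point and the minima on both sides of it, were optimised at B3LYP-D3(BJ)/def2-SVP in the gas phase. Every other level was applied as a single point to those same structures. For someone who wants to quote a barrier for this cycloaddition, the open questions are plain ones. How high is the barrier at the level of the optimisation? What does each of the other three levels do to that number, in which direction and by how much?

One convention is needed before any energy: barriers are counted from the separated molecules; unless something else is named they are given in electronic energy, in the gas phase, at B3LYP-D3(BJ)/def2-SVP.

Start with the shifts, taking the level that keeps the basis set and leaves out the correction term. In the calculation, going from B3LYP-D3(BJ)/def2-SVP to B3LYP/def2-SVP//B3LYP-D3(BJ)/def2-SVP, in electronic energy in the gas phase, raises the barrier, counted from the separated molecules, by 10.1 kcal/mol. Next comes the other functional on the unchanged basis set, where going from B3LYP-D3(BJ)/def2-SVP to ωB97X-D/def2-SVP//B3LYP-D3(BJ)/def2-SVP, in electronic energy in the gas phase, raises the barrier, counted from the separated molecules, by 2.7 kcal/mol. For that functional paired with the other basis set, going from B3LYP-D3(BJ)/def2-SVP to ωB97X-D/6-311+G(d,p)//B3LYP-D3(BJ)/def2-SVP, in electronic energy in the gas phase, raises the barrier, counted from the separated molecules, by 3.6 kcal/mol.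

Now the barriers themselves, in the same order. The optimisation level has a barrier in electronic energy above the separated molecules at B3LYP-D3(BJ)/def2-SVP in the gas phase that comes to 1.0 kcal/mol. The single point with the correction term left out yields a barrier in electronic energy above the separated molecules at B3LYP/def2-SVP//B3LYP-D3(BJ)/def2-SVP in the gas phase that comes to 11.2 kcal/mol. With the second functional the computed value is a barrier in electronic energy above the separated molecules at ωB97X-D/def2-SVP//B3LYP-D3(BJ)/def2-SVP in the gas phase that comes to 3.7 kcal/mol. The fourth level returns a barrier in electronic energy above the separated molecules at ωB97X-D/6-311+G(d,p)//B3LYP-D3(BJ)/def2-SVP in the gas phase that comes to 4.6 kcal/mol.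

What about the energy of the product against the two starting molecules? The level of the optimisation has a -10.0 kcal/mol reaction energy in electronic energy between the separate, relaxed molecules of the two sides at B3LYP-D3(BJ)/def2-SVP in the gas phase. Its counterpart with the correction term left out has a 0.5 kcal/mol reaction energy in electronic energy between the separate, relaxed molecules of the two sides at B3LYP/def2-SVP//B3LYP-D3(BJ)/def2-SVP in the gas phase. The second functional comes out with a -16.3 kcal/mol reaction energy in electronic energy between the separate, relaxed molecules of the two sides at ωB97X-D/def2-SVP//B3LYP-D3(BJ)/def2-SVP in the gas phase. The fourth level ends the series with a -14.9 kcal/mol reaction energy in electronic energy between the separate, relaxed molecules of the two sides at ωB97X-D/6-311+G(d,p)//B3LYP-D3(BJ)/def2-SVP in the gas phase.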